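`CC[C:1](=[O:7])[C:6](C)(C)[B:9](C)C`

C6 carries two methyl groups and the boron B9, and it is joined to the carbonyl carbon C1. The boron bears two methyl groups of its own. C1 carries an ethyl group and the carbonyl oxygen O7, so O7 and B9 sit on neighbouring carbons. Drawn out, the step is `CC[C:1](=[O:7])[C:6](C)(C)[B:9](C)C>>CC[C:1]([O:7][B:9](C)C)=[C:6](C)C`. The step drawn here, read from left to right, is a 1,3-shift of boron from carbon to oxygen in an alpha-boryl ketone. B9-O7 forms and B9-C6 breaks. In the drawing C1-O7 drops to a single bond and C6-C1 rises to a double bond, so C6 and its two methyl groups end up on a carbon-carbon double bond.

The forecaster reasoned that the empty orbital on B9 should pull in a lone pair of O7. It expected the B9-O7 contact to tighten first. It expected B9-C6 to lengthen only once that contact was established, and that the electron pair of B9-C6 would then collapse into the new C6-C1 double bond. The forecaster thought the exchange of a boron-carbon bond for a strong boron-oxygen bond would run strongly downhill. It reasoned that such a compact step should have an early transition state with boron still mostly attached to C6. The forecaster expected the two motions at boron to flow into one another in one continuous stage through one transition state. It also guessed a figure for the barrier.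

Now to what the calculation gives. What follows is electronic energy at B3LYP-D3(BJ)/def2-SVP in the gas phase, with each barrier counted from the minimum at the reactant end of the path, wherever nothing else is named. The bond orders are of Wiberg's kind, in the IAO basis and the charges are IAO charges. Following the path from the reactant end means watching B9, its old partner C6 and its new partner O7.

Where does the transition state lie? The transition state comes at 44% of the stretch of the path in which the bonds change. At that point the atoms to watch are B9, O7 and C6: 44% of the way along the stretch of the path in which the bonds change, the electronic energy at B3LYP-D3(BJ)/def2-SVP in the gas phase lies 9.7 kcal/mol above the minimum at the reactant end of the path; B9-O7 measures 1.56 Å (bond order 0.72), B9-C6 measures 1.93 Å (0.50). On its place along the way, the blind forecast that the transition state would be early does not hold: early or late is judged here by the bond orders: on average the two forming and breaking bonds have come 52% of their way at the transition state (early under 40%, late over 60%), which makes it central; the place on the way, in per cent of the stretch, is a second measure.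

For the climb to that point, the calculation offers a barrier that comes to 8.6 kcal/mol above the minimum at the reactant end of the path, in electronic energy at ωB97M-V/def2-TZVP//B3LYP-D3(BJ)/def2-SVP in the gas phase. The path's own figure is a barrier that comes to 9.7 kcal/mol above the minimum at the reactant end of the path, in electronic energy at B3LYP-D3(BJ)/def2-SVP in the gas phase. The blind forecast of 10.0 kcal/mol for the barrier in electronic energy above the minimum at the reactant end of the path at B3LYP-D3(BJ)/def2-SVP in the gas phase was 0.3 kcal/mol too high, which counts as a hit.

Do B9-O7 and B9-C6 change together or one after the other? B9-O7 has made half of its change by 39% of the stretch of the path in which the bonds change, and B9-C6 has made half of its change by 46% of that stretch. On the sequence: the blind forecast that B9-O7 would change before B9-C6 along the path has the numbers leaning in its favour: they put B9-O7 ahead, though not by enough on every measure for a firm call. For the form of the path as a whole, the forecast that the path would run in one stage holds: along the path the bonds change in one stage.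

Turn once more to B9-O7 and B9-C6: 99% of the way along the stretch of the path in which the bonds change, the electronic energy at B3LYP-D3(BJ)/def2-SVP in the gas phase lies 11.0 kcal/mol below the minimum at the reactant end of the path; B9-O7 measures 1.39 Å (bond order 1.10), B9-C6 measures 2.87 Å (0.02). At 99% of that stretch the path is not yet at its end: the energy there lies 12.4 kcal/mol above the minimum at the product end of the path. The step as a whole carries a -23.4 kcal/mol reaction energy between the minima at the two ends of the path, in electronic energy at B3LYP-D3(BJ)/def2-SVP in the gas phase.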